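`C[N+:6](=[CH2:1])[CH2-:5].C[C:4]#[C:2]c1ccc(F)cc1`

What does the group on C2 do to this ring closure when it changes from 4-fluorophenyl to pentafluorophenyl? The reaction of the 4-fluorophenyl member is drawn as `C[N+:6](=[CH2:1])[CH2-:5].C[C:4]#[C:2]c1ccc(F)cc1>>C[N:6]1[CH2:1][C:4](C)=[C:2](c2ccc(F)cc2)[CH2:5]1`. One partner, `C[N+:6](=[CH2:1])[CH2-:5]`, has a methyl group on N6, and N6 is bonded to the carbons C1 and C5. The other partner, `C[C:4]#[C:2]c1ccc(F)cc1`, has a triple bond from C4, which bears a methyl group, to C2, which bears the aryl ring. Two bonds form, C1-C4 and C5-C2, and a five-membered ring closes around N6. The pentafluorophenyl member differs in the alkyne alone, `C[C:4]#[C:2]c1c(F)c(F)c(F)c(F)c1F`. The 4-fluorophenyl group carries one fluorine atom, opposite its point of attachment; the pentafluorophenyl group carries five, one on every free ring carbon. The aryl ring stands directly on C2, an atom that gains a bond in the step, and C4, which gains the other new bond, is the neighbour of C2.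

Does the barrier change, and by how much? Does C5-C2, the new bond at C2, differ between the two transition states? Does C1-C4 differ as well, and what charge sits on the reacting carbons?

The energies come in here. Energies are given in electronic energy at ωB97M-V/def2-TZVP//B3LYP-D3(BJ)/def2-SVP in the gas phase and a barrier is counted from the complex of the two partners, unless something else is named. In the calculation, from the pentafluorophenyl member to the 4-fluorophenyl member the barrier in electronic energy above the complex of the two partners at ωB97M-V/def2-TZVP//B3LYP-D3(BJ)/def2-SVP in the gas phase goes up by 2.7 kcal/mol, from 3.8 kcal/mol to 6.5 kcal/mol.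

Now the two transition states, one bond at a time. The bond orders are of Wiberg's kind, in the IAO basis and the charges are IAO charges, at B3LYP-D3(BJ)/def2-SVP. As for the position on the path, the transition state is early in both members. The changed group stands on C2. The new bond at that atom is C5-C2, and its length is the next question. C5-C2 at the transition state of the pentafluorophenyl member, 2.67 Å, is longer than that bond at the transition state of the 4-fluorophenyl member, 2.60 Å. The other new bond, C1-C4, joins C1 to the methyl-bearing C4. Within each member, C5-C2 at the transition state of the 4-fluorophenyl member, 2.60 Å, is longer than C1-C4, 2.43 Å, and C5-C2 at the transition state of the pentafluorophenyl member, 2.67 Å, is longer than C1-C4, 2.43 Å. Across the pair, the two members are about the same in the C1-C4 distance, the charge on C1, the charge on C5 and the charge on C2, all at the transition state. The reacting carbon outside that list is C4, and here the charge on C4 at the transition state of the pentafluorophenyl member, -0.02 e, is more positive than that at the transition state of the 4-fluorophenyl member, -0.06 e.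

Each path ends in a ring with C4-C2 drawn as a double bond and N6 neutral: `CC1=C(c2ccc(F)cc2)CN(C)C1` for the 4-fluorophenyl member and `CC1=C(c2c(F)c(F)c(F)c(F)c2F)CN(C)C1` for the pentafluorophenyl member. At these end points, the reaction energy in electronic energy between the minima at the two ends of the path at ωB97M-V/def2-TZVP//B3LYP-D3(BJ)/def2-SVP in the gas phase for the 4-fluorophenyl member, -80.1 kcal/mol, is higher than that for the pentafluorophenyl member, -81.5 kcal/mol.

A second barrier comes with each optimised structure. The 4-fluorophenyl member has a 5.2 kcal/mol barrier in electronic energy above the complex of the two partners at B3LYP-D3(BJ)/def2-SVP in the gas phase for the 4-fluorophenyl member. The pentafluorophenyl member has a 2.5 kcal/mol barrier in electronic energy above the complex of the two partners at B3LYP-D3(BJ)/def2-SVP in the gas phase for the pentafluorophenyl member.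

Does the barrier go along with the C5-C2 distance at the transition state in this pair? In this pair the lower barrier in electronic energy above the complex of the two partners at ωB97M-V/def2-TZVP//B3LYP-D3(BJ)/def2-SVP in the gas phase goes with the longer C5-C2 distance at the transition state.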